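`[Rh+2:3]<-1<-2<-3<-4(<-[c]5([c]1([c]4(C)[c-]3(C)[c]52C)C)C)([O:5]C(=[O:4])C(C)(C)C)<-[n:6]1c(cnnc1SCC(O)=O)-c1[cH:1]cccc1`

My organic partner is a phenyl group on a triazine ring, and the triazine sits on rhodium through its ring nitrogen N6. The carbon on the far side of N6 carries a sulfanylacetic acid arm. Here is the step. `[Rh+2:3]<-1<-2<-3<-4(<-[c]5([c]1([c]4(C)[c-]3(C)[c]52C)C)C)([O:5]C(=[O:4])C(C)(C)C)<-[n:6]1c(cnnc1SCC(O)=O)-c1[cH:1]cccc1>>[Rh+2:3]<-1<-2<-3<-45(<-[c-]6([c]1(C)[c]4(C)[c]2(C)[c]36C)C)(<-[O:5]=C(C(C)(C)C)[OH:4])<-[n:6]1c(cnnc1SCC(O)=O)-c1[c:1]5cccc1` The ligands on Rh3 at the start include pentamethylcyclopentadienyl and pivalate. Pivalate touches Rh3 through O5 alone, and O4 hangs free. C1 is an ortho carbon of the phenyl group, and H1 sits on it. As drawn, the step is a metalation of an aromatic carbon by rhodium, with the proton passed to a bound carboxylate. In the drawing Rh3-C1 and H1-O4 form while C1-H1 breaks. The source of the energies and structures is OrbMol v2 (a neural network potential). The system carries a single positive charge in all, with no counterion.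

The forecaster saw the drawing, the type of step and a note on the start, and no number. It took the cationic rhodium as an electron-poor centre and the free carbonyl oxygen O4 as the internal base, with C1 already placed to shut a metallacycle at the cost of turning the aryl ring towards the triazine plane against the methyl groups. It reasoned that the weak triazine donor kept rhodium electrophilic, while the same electron-poor ring drained the aryl and pivalate was a fairly strong base, and it judged that these effects roughly balanced. With the cation tightly paired to its carboxylate and a compact cyclic transition state, it settled on a middling barrier. For the end it pictured a strong rhodium-aryl bond in place of the rhodium-oxygen bond, with the neutral acid still held through O5 as a carbonyl donor, and it judged the exchange about thermoneutral, perhaps slightly uphill. At the transition state it placed the hydrogen roughly midway, with C1-H1 well stretched and Rh3-C1 almost formed yet a little longer than in the end.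

Now the geometry, atom by atom. Rh3-C1 passes from 2.71 Å at the start to 2.25 Å in the transition structure and to 2.04 Å at the end. For Rh3-C1 at the transition state the guess stood at 2.20 Å, 0.05 Å too short. C1-H1 is 1.09 Å at the start and 1.31 Å in the transition state. The guess of 1.34 Å for C1-H1 at the transition state came out 0.03 Å too long. At the transition state H1-O4 is 1.34 Å, at the end 0.98 Å. The angle C1-H1-O4 is 164° at the saddle. The angle O5-Rh3-C1 is 101° at the saddle point. Now the bonds that stay on the metal. Rh3-O5 moves from 2.02 Å at the start to 2.08 Å in the transition state and to 2.16 Å at the end. Rh3-N6 runs from 2.15 Å through 2.14 Å at the saddle point to 2.11 Å.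

OrbMol v2 imitates ωB97M-V/def2-TZVPD; a small network taught at that level on like steps corrected the electronic energies. How high is the climb? Counting starts at the starting minimum, with gas-phase electronic energy. I find a 6.4 kcal/mol barrier. The path was traced from one starting conformer. The barrier is counted from the form with one free carboxylate arm, not from the chelate. The guess of 15.0 kcal/mol for the barrier ended up 8.6 kcal/mol too high. I also find an activation barrier of 18.0 kcal/mol for the way back. The end lies 11.6 kcal/mol below the start. The guess for the end minus the start, 1.5 kcal/mol, lay 13.1 kcal/mol too high. Electronic energies contain no zero-point energy, while a hydrogen moves in this step. The remaining steps of the cycle were left out.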